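`COc1ccc(-c2nc3cc([C:6](C)=[O:4])c[nH]c-3n2)c(OC)c1.[FeH2:8]<-1<-2(<-[C-]#[O+])<-[NH:9](CC[P:1]1(C(C)C)C(C)C)CC[P:7]2(C(C)C)C(C)C`

The dimethoxyphenyl group, the fused ring pair that carries it and the hydrogen H8a on Fe8 stay put on both sides of this step. Here a ketone on that ring pair meets an iron dihydride pincer complex.

`COc1ccc(-c2nc3cc([C:6](C)=[O:4])c[nH]c-3n2)c(OC)c1.[FeH2:8]<-1<-2(<-[C-]#[O+])<-[NH:9](CC[P:1]1(C(C)C)C(C)C)CC[P:7]2(C(C)C)C(C)C>>COc1ccc(-c2nc3cc([C@@H:6](C)[O-:4])c[nH]c-3n2)c(OC)c1.[FeH+:8]<-1<-2(<-[C-]#[O+])<-[P:7](CC[NH:9]1CC[P:1]2(C(C)C)C(C)C)(C(C)C)C(C)C`

Read the metal first: H8b and H8a both sit on Fe8. The ligands of Fe8 at the start include carbon monoxide and an amine pincer with two diisopropylphosphino arms. In kind, the step is a hydride transfer from iron to a carbonyl carbon, which gives an ion pair. By the drawing, C6-H8b forms while Fe8-H8b breaks. The source of energies and structures is OrbMol v2 (a neural network potential). At the start the two drawn molecules form a single complex.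

The forecaster had the drawing, the kind of step, the method and a note on the starting form, and no number. It took the iron as an electron-rich, low-spin centre, with each hydride weakening the other's bond, the phosphine arms feeding in electron density and the carbon monoxide pulling back only modestly. The forecaster judged H8b strongly hydridic and its delivery outer-sphere and easy, with the ketone never attaching to iron first. It pictured H9 on N9 reaching to O4, which would stabilise the developing alkoxide and keep the partners together, while H8a would support the cationic iron, leaving no immediate need for another ligand. It read C6 as reasonably electrophilic, with the fused ring, itself short of electrons, helping to spread the charge and the dimethoxyaryl group donating a little. The loss of the electronic link between C6 and the ring and charge separation in the gas phase counted against the step, but the contact between the alkoxide and the ammonium-like proton won back most of that cost, and it settled on a mildly uphill step with a modest barrier from a start with the partners already held together. It reasoned that a mildly uphill step pointed to a saddle point central or a little late, with C6-H8b still well above a normal bond and Fe8-H8b clearly stretched.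

Now the calculation. All three points were computed with paired spins, as a singlet. OrbMol v2 approximates ωB97M-V/def2-TZVPD, and a small network taught at this level on similar steps corrected the electronic energies. The electronic energies hold no zero-point energy, and a hydrogen moves in this step. Barriers are counted from the first minimum, in gas-phase electronic energy. The step takes a climb of 11.6 kcal/mol to the saddle point. The barrier starts from one conformer and arrangement of the partners, and a lower one may exist. On the barrier the forecaster said 11.0 kcal/mol, which is 0.6 kcal/mol too low. The end lies 6.4 kcal/mol above the start. On end minus start the forecaster said 5.0 kcal/mol, which is 1.4 kcal/mol too low.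

On to the atoms. At the transition state C6-H8b comes to 1.66 Å. The guess of 1.60 Å for C6-H8b at the saddle point came out 0.06 Å too short. Fe8-H8b stands at 1.71 Å in the transition structure. For Fe8-H8b in the transition structure the guess was 1.70 Å, 0.01 Å too short. O4···H9 stands at 1.73 Å at the transition state. N9-H9 reads 1.03 Å in the transition state. O4-C6 is 1.25 Å at the transition state. Fe8-H8a stands at 1.52 Å at the saddle point. Fe8-N9 comes to 2.06 Å at the saddle point, and Fe8-P7 is 2.22 Å at the saddle. At the saddle point Fe8-P1 measures 2.20 Å. At the end H9 is still on N9 and holds O4, and the two ions lie together as a pair. Though it is not drawn, at the end H8b is still held by Fe8 as well. Bond lengths at the start and the end are left out, as too few were checked. Only this one step of the cycle was calculated.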